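`CS[C:3](=[S:8])[O:5][CH2:9][CH2:2]C#N`

A cyano group sits on C2 of the reactant in `CS[C:3](=[S:8])[O:5][CH2:9][CH2:2]C#N>>CS[C:3]([SH:8])=[O:5].N#C[CH:2]=[CH2:9]`, and C2 also bears H2. Its neighbour C9 is a methylene carbon bonded to O5, and O5 is bonded to C3, which bears a methylthio group and the thiocarbonyl sulfur S8. As drawn, from left to right, this step is a Chugaev elimination. H2 passes from C2 to S8: H2-S8 forms and H2-C2 breaks. C9-O5 breaks as well, and the reactant comes apart into two molecules. At the saddle point, the reacting atoms H2, S8, C3, O5, C9 and C2 form a ring of six atoms. In `[CH2:9]=[CH:2]C#N`, C2-C9 rises to a double bond. In `CS[C:3](=[O:5])[SH:8]`, O5-C3 rises to a double bond, C3-S8 drops to a single bond, and S8 bears the former H2. On geometries from B3LYP-D3(BJ)/def2-SVP throughout: electronic energies in the gas phase, with barriers from the reactant at its lowest located minimum. This step's barrier reads 39.2 kcal/mol at B3LYP/def2-SVP and 39.3 kcal/mol at B3LYP-D3(BJ)/def2-SVP, a move by +0.1 kcal/mol. Of its class 105 steps are computed alike: for them that move has a median of -0.4 kcal/mol, and eight of ten lie between -1.7 kcal/mol and +0.7 kcal/mol: this step lies inside that span. The class's median move is small, -0.4 kcal/mol, so it is the allowance that counts; for a next step of this class computed alike, add the class's median to its barrier at B3LYP/def2-SVP and allow 1.3 kcal/mol either way for the barrier at B3LYP-D3(BJ)/def2-SVP: it held in eight of ten or more of these steps. This step's own barriers, 39.2 kcal/mol at B3LYP/def2-SVP and 39.3 kcal/mol at B3LYP-D3(BJ)/def2-SVP, differ by 0.1 kcal/mol; the class's median added gives a sum of 38.8 kcal/mol, 0.5 kcal/mol away: within the allowance; for this one step adding the median widens the miss. This step is itself among the 105 steps counted.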